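The structure to be read is this: `[c:4]1([c:1](-[c:5]2[c:8]3[cH:6]cccc3c(=O)n(CCn3cc[n:10]c3)[n:12]2)[cH:13]cc[cH:2]1)[C:3](=[O:9])[OH:11]`. Start at the imidazole ring, whose unsubstituted nitrogen is N10. An ethylene chain leads from its other nitrogen to a ring nitrogen of the phthalazinone, which lies between the lactam carbonyl and N12. From N12 the path reaches C5, and C5 bonds to C1 of a benzene ring. That ring holds a carboxylic acid on C4, with C3 as the acid carbon and H11 on its hydroxyl. The walk ends at the moving part, C1-C5. The motion is the passage of two joined aromatic rings through a common plane. Around C1-C5, C8 belongs to a fused ring, N12 is bare, C4 bears an acyl carbon and C13 bears a hydrogen. The coordinates and energies were taken from a neural network potential named OrbMol v2.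

The forecaster began with the flat form and saw that the side facing C8 pitted H13 against the peri hydrogen H6, the familiar clash of a phenyl on the alpha position of a naphthalene-like ring, with bond angles splaying outward for relief. The other side looked more forgiving, for N12 carried only a lone pair, and passing the acid beside that lone pair was judged the easier flat route. Near the flat form the acid group was expected to twist out of its own ring plane, with H11 pointing towards N12, and that contact was thought able to persist through much of the turn, sparing the barrier a full loss of the bond. The remaining cost was assigned to crowding between the acid and N12, lost conjugation between the acid and its ring, and some buckling of both rings, with only a little returned by regained conjugation across C1-C5. At the start the forecaster pictured the rings strongly twisted, somewhat short of perpendicular, letting H11 reach N12. The acid might instead reach N10 on the flexible chain, the forecaster allowed, adding some stabilisation to the minimum. From these reasons came a single figure for the twist and another for the barrier.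

The potential aims to copy ωB97M-V with def2-TZVPD. At the top of the barrier C4 faces N12 and C13 faces C8. Gas-phase electronic energy is meant, counted from the starting form. The calculation gives a barrier of 17.6 kcal/mol. The path was followed from one starting conformer. The guess of 13.0 kcal/mol for the barrier turned out 4.6 kcal/mol too low. The second minimum sits 3.7 kcal/mol above the first. The profile also carries a return barrier of 13.9 kcal/mol. At the top of the barrier the angle between the two ring planes comes to 1°; it is about 75° in the starting form and about 65° in the final form. The torsion C4-C1-C5-C8 is 180° at the top of the barrier. The guess for the twist at the start, 60°, lay about 15° too narrow. On the edge where C4 faces N12, the closest contact at the top of the barrier is C3···N12 at 2.45 Å. At the top of the barrier, where C13 meets C8, H13···H6 is down to 1.70 Å. C1-C5 reads 1.50 Å at the top of the barrier, against 1.49 Å in the starting form and 1.49 Å in the final form. H11···N10 reads 5.8 Å at the top of the barrier, against 1.9 Å in the starting form and 7.8 Å in the final form. C3-C4 turns as well on the way. A second flat form, C4 beside C8, was left out.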